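The ring of four reacting atoms at the saddle point of `C/[N:6]=[C:1](\O)[CH:3](O)[C:4]#N>>C[N:6]([C:4]#N)/[C:1](O)=[CH:3]/O` runs N6, C1, C3, C4: which bonds change in it, and how high is the barrier of this step? In this step, as in every member of its class, a carbon-nitrogen bond forms, a carbon-carbon bond breaks, a carbon-carbon single bond becomes a double bond and a carbon-nitrogen double bond becomes a single bond; the members are steps that start from one molecule, all from a public data set and recomputed here. The sorting looks at the changing bonds and at which of them share an atom, at nothing beyond in the molecule; the members hold up to 10 non-hydrogen atoms.

The answer starts at the reactant. C1 bears a hydroxyl group, has a double bond to N6 and a single bond to C3. N6 bears a methyl group, so its two carbon neighbours are C1 and the methyl carbon. C3 bears one hydrogen and a hydroxyl group, and it is joined to C1 and to C4. C4 is the carbon of a cyano group, and as drawn it has no bond to N6. Between these atoms, N6-C4 forms and C3-C4 breaks. C3-C1 rises to a double bond, and C1-N6 drops to a single bond. The product is new in two places: N6 now bears the cyano group beside its methyl group and C1, and C1 and C3 now share a double bond, each of the two carbons with a hydroxyl group and C3 with its hydrogen as well.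

In this class one molecule passes through the saddle point; level, geometries and harmonic frequencies: B3LYP-D3(BJ)/def2-SVP, gas phase; both barriers count from the minimum at the reactant end of the path. Vibrations keep half a quantum each even at absolute zero: the zero-point energy; its change on the way to the saddle point goes into the barrier. This step's barrier is 60.0 kcal/mol in electronic energy and 58.4 kcal/mol with zero-point energy: a correction of -1.6 kcal/mol. Counted over 281 of the class's steps, the correction has a median of -2.1 kcal/mol; the middle four fifths reach from -3.2 kcal/mol to -1.4 kcal/mol; the step told here lies inside that range. A margin of 1.1 kcal/mol around the electronic barrier less 2.1 kcal/mol took in at least four in five of these steps: keep it for a further step. For this step the median correction gives 57.9 kcal/mol, the computed barrier 58.4 kcal/mol: a gap of 0.5 kcal/mol, inside the margin.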